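`O=C(C(F)(F)F)[C@:9]1(C(F)(F)F)[CH2:1][C:7](=O)[O:2]1>>O=[C:7]=[CH2:1].O=C(C(F)(F)F)[C:9](C(F)(F)F)=[O:2]`

`O=[C:7]1[CH2:1][C@@:9](C2CCCC2)(C(F)(F)F)[O:2]1>>O=[C:7]=[CH2:1].FC(F)(F)[C:9](C1CCCC1)=[O:2]`

Each of the two reactions drawn here, read from left to right, is a [2+2] cycloreversion of a beta-lactone to a ketene and a carbonyl compound.

The core of the starting material is the same in the trifluoroacetyl member and the cyclopentyl member: a four-membered lactone ring. Going round it, C9 is joined to C1, the methylene carbon; C1 is joined to C7, the lactone carbonyl carbon; C7 is joined to O2, the ring oxygen; and O2 closes back onto C9. C9 also carries a trifluoromethyl group in both. The bond changes are shared as well. Two bonds break, C1-C9 and O2-C7, and the ring comes apart into two fragments. C1-C7 rises to a double bond, and so does C9-O2.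

The one group that changes is the other substituent on C9. In the trifluoroacetyl member it is a trifluoroacetyl group, a ketone carbonyl with its own trifluoromethyl group, joined to C9 through the carbonyl carbon. In the cyclopentyl member it is a cyclopentyl group, joined to C9 through one ring carbon. Either way, the group stands directly on a reacting atom, the one that parts from C1 and keeps O2.

The fragment made of C1 and C7 is ketene in both, with C7 keeping its carbonyl oxygen. The fragment made of C9 and O2 is the carbonyl compound. From the trifluoroacetyl member it is a diketone, its two carbonyl groups side by side, each bearing a trifluoromethyl group. From the cyclopentyl member it is a ketone with a cyclopentyl group and a trifluoromethyl group on its carbonyl carbon.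

Both members' barriers are counted from the reactant at its lowest located minimum; no structure is optimised anew for the other kind of energy: geometries and harmonic frequencies are those of B3LYP-D3(BJ)/def2-SVP; the barriers are given at B3LYP-D3(BJ)/def2-SVP, in the gas phase, all of them; two barriers that lie 1.0 kcal/mol or less apart count as too close to call; a free energy here means 298.15 K and an ideal gas at 1 atm for every molecule.

In electronic energy, the trifluoroacetyl member has a barrier of 52.6 kcal/mol and the cyclopentyl member one of 54.3 kcal/mol; between the two lies a gap of 1.7 kcal/mol, the trifluoroacetyl member being the lower.

In free energy the calculation gives 48.8 kcal/mol for the trifluoroacetyl member and 50.6 kcal/mol for the cyclopentyl member; between the two lies a gap of 1.8 kcal/mol, the trifluoroacetyl member being the lower.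

Between electronic energy and free energy the two barriers move by -3.8 kcal/mol (the trifluoroacetyl member) and -3.7 kcal/mol (the cyclopentyl member); with its sign, as the cyclopentyl member's barrier less the trifluoroacetyl member's, the gap reads +1.7 kcal/mol and then +1.8 kcal/mol: a move of 0.1 kcal/mol.

Among 170 counted pairs that 138 reactions of the class form, the same change of the kind of energy moves a barrier by 3.4 kcal/mol in the median and a pair's gap by 0.5 kcal/mol, sizes without sign; eight of ten gaps move by 0.8 kcal/mol or less; counted over the 129 pairs whose gap is called in electronic energy: the same order in free energy in 115, the other order in none, too close to call in 14; this pair is one of those counted.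

Where a further pair of the class comes in, the gap in electronic energy stands for the gap in free energy, give or take 0.8 kcal/mol in eight cases of ten; a single barrier is another matter: its median move, 3.4 kcal/mol, is at least twice the gap's, 0.5 kcal/mol; what is counted is what the change of the kind of energy does to a pair's gap, not the error of the harmonic treatment.

With 0.1 kcal/mol, the move of this pair's gap lies within the allowance of 0.8 kcal/mol; and the order stands: the lower barrier is the trifluoroacetyl member's in electronic energy and in free energy.

How often such an estimate holds was counted on some computed cases of the class; for further cases it may hold less often.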